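`[H]/N=[CH:5]/[C:7](C)=[C:8]=[C:1](C)C`

A: Start with the bonds. C1-C5 forms and C7-C5 breaks. The reactant is `[H]/N=[CH:5]/[C:7](C)=[C:8]=[C:1](C)C` and the product is `[H]/N=[CH:5]/[C:1](C)(C)[C:8]#[C:7]C`.

B: So the imine carbon C5, with its hydrogen and its nitrogen, leaves one end of the allene and arrives at the other end. What happens to the carbons in between?

A: C8 is the middle carbon of the allene, doubly bonded to C7 on one side and to C1 on the other. In the product C7-C8 rises to a triple bond, and C1-C8 drops to a single bond. C1 keeps its two methyl groups and takes up C5, so it ends with four carbon neighbours. C7 keeps its one methyl group and becomes an alkyne carbon.

B: Then the reacting atoms are C5, C7, C8 and C1.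

A: Yes, and at the transition state they form a ring of four atoms.

B: Here is what I want to know. How high is the barrier? Where on the path does the transition state lie? And do C1-C5 and C7-C5 change in one motion, or one after the other?

A: Two conventions are needed to follow the path. For the energies, the level is B3LYP-D3(BJ)/def2-SVP in the gas phase and the energies are given in electronic energy, unless something else is named; a barrier is counted from the minimum at the reactant end of the path. For the bonds, by bond order is meant the Wiberg bond order in the IAO basis, by charge the IAO charge.

B: Take a point in the lower part of the climb. Look at the distance from C5 to each of its two partners, and at the energy that goes with it.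

A: The computed path shows that at 25% of the stretch of the path in which the bonds change the electronic energy at B3LYP-D3(BJ)/def2-SVP in the gas phase is 33.3 kcal/mol above the minimum at the reactant end of the path, with C1-C5 at 2.55 Å (bond order 0.07), C7-C5 at 1.51 Å (0.91).

B: Next I would look for the top. Where is it?

A: In the calculation, the transition state lies at 58% of the stretch of the path in which the bonds change.

B: And the height there?

A: The top of the profile corresponds to a barrier in electronic energy above the minimum at the reactant end of the path at B3LYP-D3(BJ)/def2-SVP in the gas phase that comes to 77.8 kcal/mol. On the same geometries, the second method yields a barrier in electronic energy above the minimum at the reactant end of the path at ωB97M-V/def2-TZVP//B3LYP-D3(BJ)/def2-SVP in the gas phase that comes to 82.9 kcal/mol.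

B: Now go beyond the top. The thing to watch is again C5 between its old partner C7 and its new partner C1. Which lengths and bond orders stand there?

A: On the product side, at 75% of the stretch of the path in which the bonds change the electronic energy at B3LYP-D3(BJ)/def2-SVP in the gas phase is 71.6 kcal/mol above the minimum at the reactant end of the path, with C1-C5 at 2.00 Å (bond order 0.48), C7-C5 at 2.35 Å (0.13).

B: Does the profile have any stop between the two ends?

A: According to the calculation, the path has a single stage.

B: That leaves my last question, the sequence of the two bonds to C5.

A: On that the answer is plain: along the path C1-C5 lags behind C7-C5.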